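Start where nothing has yet happened: `CC(=O)[C:7]#[N+:9][O-:8]` and `N#CC[CH:2]=[CH2:1]` lie side by side, each with its bonds as drawn. The first molecule carries an acetyl group on C7, which is triply bonded to N9, and N9 bears the formal positive charge beside the negative O8. The second molecule has a terminal double bond, C2-C1, with a cyanomethyl group on C2. The product is `CC(=O)[C:7]1=[N:9][O:8][CH2:1][C@H:2]1CC#N`, a ring of five atoms.

What has to happen to get there can be read off the drawings. C7-C2 forms. O8-C1 forms. C7-N9 drops to a double bond, and C2-C1 drops to a single bond. The reacting atoms C7, N9, O8, C1 and C2 form a ring of five at the transition state.

The drawings leave much open, and a sceptic lists it. How high is the barrier? Where on the path does the transition state lie? Do the bonds change in one go, or is there a pause between them? How do the two new bonds stand at the middle of the path and at its end?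

Two conventions have to be fixed, or the numbers mean nothing. For the bonds, by bond order is meant the Wiberg bond order in the IAO basis. For the heights, energies are given in electronic energy at B3LYP-D3(BJ)/def2-SVP in the gas phase, unless something else is named, and a barrier is counted from the complex of the two partners.

Now the height itself. The computed climb amounts to a barrier of 14.7 kcal/mol in electronic energy above the complex of the two partners at B3LYP-D3(BJ)/def2-SVP in the gas phase. Is one method enough to trust? A second one, applied to the same geometry, yields a barrier of 17.7 kcal/mol in electronic energy above the complex of the two partners at ωB97M-V/def2-TZVP//B3LYP-D3(BJ)/def2-SVP in the gas phase.

Where does that top sit? According to the calculation, the transition state lies at 31% of the stretch of the path in which the bonds change. Measured on the bonds themselves, judged by how far the bond changes have come, the transition state is early.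

Is there any sign of a halt on the way? In the computed course, along the path the bonds change in one stage.

The next thing to look at is the middle of the stretch, and there the two contacts that close the ring, carbon to carbon and oxygen to carbon. How long are they, and how much bond is in each? The calculation finds that at 50% of the stretch of the path in which the bonds change the electronic energy at B3LYP-D3(BJ)/def2-SVP in the gas phase is 10.1 kcal/mol above the complex of the two partners, with C7-C2 at 1.97 Å (bond order 0.56), O8-C1 at 2.24 Å (0.40).

For each new bond one can also ask where its own midpoint lies. For the carbon-carbon contact, C7-C2 is half changed at 45% of the stretch of the path in which the bonds change. For the oxygen-carbon contact, O8-C1 is half changed at 55% of that stretch.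

What remains is the product end. There the same two distances are to be inspected again, along with the energy relative to the starting complex: at 98% of the stretch of the path in which the bonds change the electronic energy at B3LYP-D3(BJ)/def2-SVP in the gas phase is 30.7 kcal/mol below the complex of the two partners, with C7-C2 at 1.55 Å (bond order 0.95), O8-C1 at 1.65 Å (0.83).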